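Take the reaction as drawn for the methyl member: `COC(=O)[N:3]=[N+:4]=[N-:8].C[C:1](C)=[CH2:5]>>COC(=O)[N:3]1[N:4]=[N:8][CH2:5][C:1]1(C)C`. What sits on the reacting atoms? You have `COC(=O)[N:3]=[N+:4]=[N-:8]`, an azide whose N3 carries the ester group, and `[CH2:5]=[C:1](C)C`, an alkene with two methyl groups on C1 and a methylene end at C5. Two bonds form, N3-C1 and N8-C5, and a ring of five atoms closes.

Now make one change: in `[CH2:5]=[C:1](C)C1CC1` a cyclopropyl group stands on C1 in place of one methyl group. Where is that? Directly on an atom that gains a bond.

What should the change do? The forecaster reasoned that positive charge would build at C1 in the transition state. It expected a cyclopropyl ring to stabilise that charge better than a methyl group would. It thought the ring should raise the alkene's highest occupied orbital and help the alkene give electrons to the azide. The forecaster expected some cost from N3 and its ester group coming close to the ring on C1. It judged that the electronic effect should outweigh that cost. The forecaster concluded that the cyclopropyl member should have the lower barrier, by a gap it named in advance.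

The level is ωB97M-V/def2-TZVP//B3LYP-D3(BJ)/def2-SVP in the gas phase, the energies are given in electronic energy and a barrier is counted from the complex of the two partners, unless something else is named. The blind forecast that the cyclopropyl member would have the lower barrier holds: the barrier in electronic energy above the complex of the two partners at ωB97M-V/def2-TZVP//B3LYP-D3(BJ)/def2-SVP in the gas phase for the cyclopropyl member, 22.5 kcal/mol, is lower than that for the methyl member, 23.7 kcal/mol. On the size of the gap, the blind forecast of 1.5 kcal/mol for the gap by which the cyclopropyl member would lie below the other, both barriers taken in electronic energy above the complex of the two partners at ωB97M-V/def2-TZVP//B3LYP-D3(BJ)/def2-SVP in the gas phase, came out 0.3 kcal/mol too large, which counts as a hit. How does that read from one member to the other? The barrier in electronic energy above the complex of the two partners at ωB97M-V/def2-TZVP//B3LYP-D3(BJ)/def2-SVP in the gas phase of the cyclopropyl member lies 1.2 kcal/mol below that of the methyl member.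

Now look inside each transition state. By bond order is meant the Wiberg bond order in the IAO basis, at B3LYP-D3(BJ)/def2-SVP. Which bond do you ask about? The group was changed on C1, and the new bond at that carbon is N3-C1. The other new bond is N8-C5, at the methylene end. What do the distances say? N8-C5 at the transition state of the methyl member, 2.13 Å, is shorter than N3-C1, 2.25 Å. Turn to the cyclopropyl member: N8-C5 at the transition state of the cyclopropyl member, 2.13 Å, is shorter than N3-C1, 2.26 Å. Across the pair, the two members are about the same in the N3-C1 distance, the N8-C5 distance, the share of its change in bond order that N3-C1 has made and the share of its change in bond order that N8-C5 has made, all at the transition state. And the place of the saddle point on the path? The transition state is early in both members.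

Where does the step end? The reaction energy in electronic energy between the minima at the two ends of the path at ωB97M-V/def2-TZVP//B3LYP-D3(BJ)/def2-SVP in the gas phase for the methyl member, -27.9 kcal/mol, and that for the cyclopropyl member, -28.3 kcal/mol, are about the same.

Finally, take the geometry's own level: the calculation assigns a barrier of 18.6 kcal/mol in electronic energy above the complex of the two partners at B3LYP-D3(BJ)/def2-SVP in the gas phase for the methyl member, beside a barrier of 17.3 kcal/mol in electronic energy above the complex of the two partners at B3LYP-D3(BJ)/def2-SVP in the gas phase for the cyclopropyl member.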